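`C=C/[CH:3]=[N+:5](/C)[O-:7].C/[CH:8]=[CH:1]/[N+](=O)[O-]>>C=C[C@@H:3]1[N:5](C)[O:7][C@@H:1]([N+](=O)[O-])[C@@H:8]1C`

`C=C/[CH:3]=[N+:5](/C)[O-:7].C/[CH:8]=[CH:1]/C=O>>C=C[C@H:3]1[N:5](C)[O:7][C@H:1](C=O)[C@H:8]1C`

One class holds both reactions shown: taken from left to right as drawn, either one is a 1,3-dipolar cycloaddition of a nitrone to an alkene.

The same nitrone stands on the left-hand side of the nitro member and of the formyl member: a vinyl group on C3, a methyl group on N5, and O7 bonded to N5. Beside it stands an alkene with a methyl group on C8. The right-hand side of each reaction is one molecule, built around a five-membered ring that runs C3, N5, O7, C1, C8 and back to C3.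

The bonds are the same in both reactions. C3-C8 forms, and O7-C1 forms. C3-N5 drops to a single bond, and C8-C1 drops to a single bond. The formal plus charge on N5 and the formal minus charge on O7 are gone on the right-hand side.

The one group that is changed sits on C1. In the nitro member it is a nitro group, bonded to C1 through its nitrogen. In the formyl member it is a formyl group, bonded to C1 through its carbon. On the left-hand side, C1 is an alkene carbon carrying that group. On the right-hand side, the group stands on the same atom, now a ring carbon bonded to O7 and C8.

Neither the kind of energy nor the medium changes: each number is an electronic reaction energy in the gas phase; the same structures, those optimised at B3LYP-D3(BJ)/def2-SVP, are used at both levels; for both members the reaction energy is taken between the separate, relaxed molecules of the two sides, right-hand side less left-hand side; reaction energies are ranked with their signs, the more negative being the lower, and not ranked at 1.0 kcal/mol or less apart.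

The nitro member's reaction energy at M06-2X/def2-TZVP amounts to -29.9 kcal/mol, the formyl member's to -22.3 kcal/mol: the nitro member is lower in reaction energy by 7.6 kcal/mol.

At ωB97M-V/def2-TZVP the nitro member shows a reaction energy of -32.2 kcal/mol, the formyl member one of -24.9 kcal/mol; the two differ by 7.3 kcal/mol, with the nitro member the lower.

The difference, the formyl member's reaction energy less the nitro member's, is what a formal exchange would cost or give: the formyl member's reaction forwards together with the nitro member's backwards.

From M06-2X/def2-TZVP to ωB97M-V/def2-TZVP, -2.3 kcal/mol is the shift of the nitro member's reaction energy and -2.6 kcal/mol that of the formyl member's; the difference reads +7.6 kcal/mol at M06-2X/def2-TZVP and +7.3 kcal/mol at ωB97M-V/def2-TZVP and so changes by 0.3 kcal/mol.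

For this class the count runs over 534 pairs, which draw on 643 reactions: a reaction energy shifts by 1.7 kcal/mol in the median, a difference by 0.3 kcal/mol (sizes only); eight in ten differences change by 0.6 kcal/mol at most; a lower member can be named at M06-2X/def2-TZVP in 381 pairs: at ωB97M-V/def2-TZVP the same member is lower in 357, the other in none, and the call is too close in 24; this pair is one of the pairs counted for the class.

Looking ahead to the next pair of this class, no correction is applied: the difference at M06-2X/def2-TZVP is taken over at ωB97M-V/def2-TZVP, and eight times out of ten that misses by 0.6 kcal/mol or less; in 357 of the 381 ranked pairs the lower member stays the same; a difference changes by 0.3 kcal/mol in the median, a reaction energy on its own shifts by 1.7 kcal/mol: at least twice as much; the counts compare one setting with the other and give no verdict on either level.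

Carried over unchanged, this pair's difference would be off by 0.3 kcal/mol, within the 0.6 kcal/mol allowed; and the nitro member keeps the lower reaction energy from M06-2X/def2-TZVP to ωB97M-V/def2-TZVP.

How often such an estimate holds was counted on some computed cases of the class; for further cases it may hold less often.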